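I start with what is drawn: `C[C:1](C(=O)NC1CCCCC1)CCCCn1c2NC=NC[C@H](O)c2nc1.[CH:2](=[CH2:6])C#N>>O=C([C@:1]([CH2:6][CH:2]C#N)(CCCCn1c2c(nc1)[C@@H](O)CN=CN2)C)NC1CCCCC1`. C1 carries a methyl group, a four-carbon chain and the amide carbonyl, and it bears the unpaired electron. C6 is the bare methylene end of the acrylonitrile. C2 sits next to it and carries the cyano group.

The change drawn is an addition of a carbon radical to an alkene with an acceptor group.

I fix the bonds now. C1-C6 forms. C6-C2 becomes a single bond. One bond forms and none breaks. In the product the unpaired electron sits on C2.

What would one expect from these structures? The forecaster reasoned that turning a pi bond into a sigma bond made the step clearly exothermic. It expected an early transition state. The forecaster argued that delocalisation into the amide carbonyl would keep the driving force moderate. It reasoned that the same carbonyl would temper the radical's nucleophilicity, so polar help should be modest. The forecaster thought the forming quaternary centre would push the transition state to a somewhat longer separation than a primary radical would show. It assumed the electronic barrier would be small. The forecaster thought the two partners would lose some soft-mode entropy on tightening, and that this would add to the barrier.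

Now the saddle point. I want the forming bond there. The optimised structure shows a C1-C6 separation of 2.23 Å in the transition structure. The guess of 2.30 Å for C1-C6 was 0.07 Å too long.

Next I line up three pictures of the alkene bond: C6-C2 measuring 1.33 Å in the path's first minimum, C6-C2 measuring 1.36 Å at the saddle point and C6-C2 measuring 1.49 Å at the product end. The product has C1-C6 at 1.56 Å at the path's product end.

Now the height. I need the terms for it: the scale is gas-phase free energy (298 K and 1 atm, low modes after Grimme), from the partners' complex. Behind both energies and geometries stands OrbMol v2, which is a neural network potential.

The computation returns a barrier that comes to 10.2 kcal/mol. The blind guess of 10.0 kcal/mol for the barrier lay 0.2 kcal/mol too low. The start is one located arrangement of the partners, in one conformer, which need not be the lowest.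

One question remains: where does the product lie? The step comes with a reaction energy of -12.9 kcal/mol between the path's two minima. The potential approximates ωB97M-V with def2-TZVPD.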